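Groups at the reacting atoms, read from `C[C:5](=[O:9])[N:1](C)[Si:3](C)(C)c1ccncc1>>C/[C:5]([O:9][Si:3](C)(C)c1ccncc1)=[N:1]\C`: N1 carries a methyl group, the carbonyl carbon C5 and the silicon Si3; C5 carries a methyl group and a double bond to O9; Si3 carries two methyl groups and a pyridine ring, joined through the ring carbon opposite the ring nitrogen.

As drawn, from left to right, this step is a 1,3-shift of a silyl group from nitrogen to oxygen.

The reactant is an amide with silicon on its nitrogen, and O9 and N1 are both bonded to C5. Si3-N1 breaks and Si3-O9 forms. N1-C5 rises to a double bond, and C5-O9 drops to a single bond. In the product O9 bears Si3 and C5, while N1 bears its methyl group and the new double bond to C5. That double bond is drawn with the methyl group on N1 on the same side as the methyl group on C5, which puts O9 across from it. Both sides hold the same atoms, so the product is an isomer of the reactant.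

The geometries come from B3LYP-D3(BJ)/def2-SVP; the barriers, electronic energies in the gas phase, count from the reactant at its lowest located minimum. From B3LYP-D3(BJ)/def2-SVP to B3LYP-D3(BJ)/def2-TZVP this step's barrier goes from 15.7 kcal/mol to 15.0 kcal/mol: by -0.7 kcal/mol. For that change the class's median is -0.5 kcal/mol over 185 steps computed alike; eight of ten lie between -0.9 kcal/mol and -0.2 kcal/mol; this step lies inside that span. What carries over to a next step computed alike is the barrier at B3LYP-D3(BJ)/def2-SVP plus the class's median, with an allowance of 0.4 kcal/mol, as an estimate of the barrier at B3LYP-D3(BJ)/def2-TZVP: eight of ten or more of the counted steps lay inside. Left as it stands, this step's 15.7 kcal/mol at B3LYP-D3(BJ)/def2-SVP lies 0.7 kcal/mol from its barrier at B3LYP-D3(BJ)/def2-TZVP; adding the median gives 15.2 kcal/mol and leaves 0.2 kcal/mol: within the allowance. This step is itself among the 185 steps counted.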